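Let me read the drawing. One molecule is `CC(=O)/[CH:3]=[N+:5](/C)[O-:8]`. C3 carries one hydrogen and an acetyl group, and a double bond joins it to N5. N5 bears a methyl group and O8. I mark the formal charges: plus on N5, minus on O8. The other molecule is `C1C[CH:6]=[CH:1]1`. It is a ring of four carbons. A double bond joins C1 and C6, and each of them carries one hydrogen and a ring methylene group.

Now the whole step: `CC(=O)/[CH:3]=[N+:5](/C)[O-:8].C1C[CH:6]=[CH:1]1>>CC(=O)[C@H:3]1[N:5](C)[O:8][C@H:6]2CC[C@@H:1]12`. I compare the two sides atom by atom. The acetyl group on C3 and the methyl group on N5 come through unchanged. C3-C1 forms. O8-C6 forms. So two bonds form. C3-N5 drops to a single bond, and C1-C6 drops to a single bond. In the product as drawn, N5 and O8 carry no formal charge. The new ring runs through C3, N5, O8, C6 and C1, and it shares C1 and C6 with the old ring.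

As drawn, from left to right, this step is a 1,3-dipolar cycloaddition of a nitrone to an alkene.

The path I follow runs through an exo transition state, with the acetyl carbonyl group s-trans to the reacting C3-N5 double bond. What remains open is how the energy and the bonds run along that path. I fix my terms for the energies: unless something else is named, barriers are counted from the complex of the two partners and given in electronic energy, in the gas phase, at B3LYP-D3(BJ)/def2-SVP. I fix them for the bonds too: bond orders are Wiberg bond orders in the IAO basis and charges are IAO charges.

I look at C3-C1 and O8-C6 from the reactant end. In the calculation, 4% of the way along the stretch of the path in which the bonds change, the electronic energy at B3LYP-D3(BJ)/def2-SVP in the gas phase lies 5.8 kcal/mol above the complex of the two partners; C3-C1 measures 2.75 Å (bond order 0.06), O8-C6 measures 2.51 Å (0.07).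

Where does the transition state lie? The transition state lies at 47% of the stretch of the path in which the bonds change.

I turn to C3-C1 and O8-C6 on the computed path: 47% of the way along the stretch of the path in which the bonds change, the electronic energy at B3LYP-D3(BJ)/def2-SVP in the gas phase lies 14.5 kcal/mol above the complex of the two partners; C3-C1 measures 2.24 Å (bond order 0.35), O8-C6 measures 2.08 Å (0.35).

From the point at 47% of that stretch the energy has 41.0 kcal/mol yet to fall to the minimum at the product end of the path. Next comes a reaction energy that comes to -26.5 kcal/mol between the minima at the two ends of the path, in electronic energy at B3LYP-D3(BJ)/def2-SVP in the gas phase.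

How high is the barrier? The calculation gives a barrier of 14.5 kcal/mol above the complex of the two partners, in electronic energy at B3LYP-D3(BJ)/def2-SVP in the gas phase. Beside it stands a barrier of 17.2 kcal/mol above the complex of the two partners, in electronic energy at ωB97M-V/def2-TZVP//B3LYP-D3(BJ)/def2-SVP in the gas phase.

Do C3-C1 and O8-C6 change together, or one after the other? Along the path C3-C1 and O8-C6 change together. Along the path the bonds change in one stage.

Which of the two has come further at the transition state? O8-C6 and C3-C1 are about equally far along at the transition state.

At what place does each reach the middle of its change? C3-C1 has made half of its change by 57% of the stretch of the path in which the bonds change, and O8-C6 has made half of its change by 57% of that stretch.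

Is the transition state early or late? Early or late is judged here by the bond orders: on average the two forming bonds have come 36% of their way at the transition state (early under 40%, late over 60%), which makes it early; the place on the way, in per cent of the stretch, is a second measure.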